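Notes to self on the cyano shift, forecast against calculation. What the forecaster could see: the two drawn structures, the list of bonds that change, the level and the medium. What it could not see: any energy, any length, any bond order from the calculation.

The structures as drawn. The reactant is `N#[C:2][CH:4]1[C-:9]=[NH+:7]N=[C:8]1O`, a five-membered ring. C4 is a ring carbon that carries a hydrogen and the cyano group, whose carbon is C2. Next to C4 sits C9 with a formal negative charge, and C9 is joined to N7, which carries a hydrogen and a formal positive charge. On the other side of C4 is C8, which bears the hydroxy group. The product is `N#[C:2][c:9]1[nH:7]n[c:8](O)[cH:4]1`, with the same ring atoms, the cyano group now on C9, and C4 keeping only its hydrogen. So the bookkeeping is short: C9-C2 forms and C4-C2 breaks. C2, C4 and C9 are the reacting atoms, and at the saddle point they make a ring of three atoms.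

Now the forecaster's line of thought. The forecaster reasoned that the lone pair on C9 attacks C2 while the old bond to C4 stretches. It reasoned that the cyano group should migrate easily because its carbon could take up electron density into the triple bond to nitrogen. The forecaster argued that the ring already keeps C9 close to C2, so that not much reorganisation would be needed. It expected a strong driving force, since the charge separation would be quenched and the ring would end up as the pyrazole of the product. From that driving force the forecaster inferred that the transition state should look like the reactant. The old bond was expected to be stretched only in part, and the new bond was expected to be still long. On the energy side the forecaster concluded that the climb would be an easy one.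

On to the calculation, geometry before energy. For the new bond, the optimised saddle point has a C9-C2 distance of 1.68 Å at the transition state, against a C9-C2 distance of 1.42 Å at the product end of the path. The blind forecast of 2.02 Å for C9-C2 at the transition state came out 0.34 Å too long. The old bond starts from a C4-C2 distance of 1.46 Å at the reactant end of the path, and the saddle point shows a C4-C2 distance of 1.59 Å at the transition state. For this second length, the forecast of 1.82 Å for C4-C2 came out 0.23 Å too long.

How far along are the bonds in terms of bond order? A convention is needed here: charges are IAO charges and bond orders are Wiberg bond orders in the IAO basis, at B3LYP-D3(BJ)/def2-SVP. The computed values are C9-C2 with a bond order of 0.59 at the transition state and C4-C2 with a bond order of 0.72. Put as progress, C9-C2 stands at 52% of its change in bond order, and C4-C2 stands at 31% of its change in bond order. For the pair, the two forming and breaking bonds have made 42% of their change in bond order on average. Also worth writing down: along the path the bonds change in one stage. As to where the saddle point lies on the path, the blind forecast that the transition state would be early does not hold: this is a central transition state.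

The ring bonds around the reacting atoms get a line too. The saddle point has C9-C4 with a bond order of 1.08 at the transition state, C8-C4 with a bond order of 1.05 and N7-C9 with a bond order of 1.35. The charge on C9 goes from -0.17 e on C9 at the reactant end of the path to -0.15 e on C9 at the transition state. For the migrating carbon the pair of values is 0.14 e on C2 at the reactant end of the path and 0.13 e on C2 at the transition state.

Last, the energies. Convention for these notes: the level is M06-2X/def2-TZVP//B3LYP-D3(BJ)/def2-SVP in the gas phase and the energies are given in electronic energy, unless something else is named; a barrier is counted from the minimum at the reactant end of the path. For the whole step the calculation finds a reaction energy of -52.6 kcal/mol in electronic energy between the minima at the two ends of the path at M06-2X/def2-TZVP//B3LYP-D3(BJ)/def2-SVP in the gas phase. Getting over the saddle point costs a barrier in electronic energy above the minimum at the reactant end of the path at M06-2X/def2-TZVP//B3LYP-D3(BJ)/def2-SVP in the gas phase that comes to 26.6 kcal/mol. On that height, the blind forecast of 11.0 kcal/mol for the barrier in electronic energy above the minimum at the reactant end of the path at M06-2X/def2-TZVP//B3LYP-D3(BJ)/def2-SVP in the gas phase came out 15.6 kcal/mol too low.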